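`CC(C)[C:5]#[N+:4][O-:8].CC[C:2]#[C:7]C>>CC[c:2]1[c:5](C(C)C)[n:4][o:8][c:7]1C`

`CC(C)[C:5]#[N+:4][O-:8].C[C:7]#[C:2]Br>>CC(C)[c:5]1[n:4][o:8][c:7](C)[c:2]1Br`

One class holds both reactions shown: taken from left to right as drawn, either one is a 1,3-dipolar cycloaddition of a nitrile oxide to an alkyne.

The ethyl member and the bromo member share one left-hand molecule, the nitrile oxide, in which C5 carries an isopropyl group and is triply bonded to N4; N4 bears a formal positive charge and is joined to O8, which bears a formal negative charge. Its partner on the left-hand side is an alkyne in each case, with the triple bond C2-C7 and a methyl group on C7. On C2 stands an ethyl group in the ethyl member and a bromine atom in the bromo member. The right-hand side of each reaction is a single molecule with a five-membered ring that runs from C2 through C5, N4, O8 and C7 back to C2. Two bonds are new there: C5-C2 forms and O8-C7 forms, each joining an atom of the nitrile oxide to an atom of the alkyne. The triple bonds C5-N4 and C2-C7 are gone, with each pair of atoms still joined as a ring bond. The formal charges on N4 and O8 are gone as well. The group on C2 is the one change from member to member. It stands directly on an atom whose bonds change: at one end of the alkyne triple bond on the left-hand side, and on the ring atom between C5 and C7 on the right-hand side.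

Reaction energies are ranked with their signs, the more negative being the lower, and not ranked at 1.0 kcal/mol or less apart; for both members the reaction energy is taken between the separate, relaxed molecules of the two sides, right-hand side less left-hand side; the four numbers rest on the structures optimised at B3LYP-D3(BJ)/def2-SVP, on which the harmonic frequencies are computed at the same level; the four reaction energies are computed at B3LYP-D3(BJ)/def2-SVP for the gas phase; each free energy is that of ideal gases at 1 atm and 298.15 K; where two molecules become one, the free motion of two is traded for vibration in one, and the entropy so lost puts the reaction energy in free energy above the electronic one.

The reaction energies in electronic energy are -79.6 kcal/mol (the ethyl member) and -85.4 kcal/mol (the bromo member): a difference of 5.8 kcal/mol, and the bromo member lies lower.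

In free energy, -58.9 kcal/mol is computed as the reaction energy of the ethyl member, -68.4 kcal/mol as that of the bromo member; the bromo member's reaction energy is the lower of the two, by 9.5 kcal/mol.

Run the bromo member's reaction forwards and the ethyl member's backwards, on paper: the energy of that exchange is the bromo member's reaction energy less the ethyl member's.

As the kind of energy changes, the ethyl member's reaction energy shifts by +20.7 kcal/mol, the bromo member's by +17.0 kcal/mol; the difference was -5.8 kcal/mol and becomes -9.5 kcal/mol: a change of 3.7 kcal/mol.

For 245 counted pairs from 172 reactions of the class, a reaction energy shifts by 17.8 kcal/mol in the median, a difference by 0.7 kcal/mol (sizes only); eight in ten differences change by 1.3 kcal/mol at most; of 156 pairs with a lower member in electronic energy, that member is still the lower in free energy in 143, the other one in none, and the call is too close in 13; the pairs counted for the class include this pair.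

If a pair is a new one of this class, no correction is applied: the difference in electronic energy is taken over in free energy, and eight times out of ten that misses by 1.3 kcal/mol or less; the ranking is kept in 143 of 156 ranked pairs; a difference changes by 0.7 kcal/mol in the median, a reaction energy on its own shifts by 17.8 kcal/mol: at least twice as much; the accuracy of the harmonic treatment is not what these counts test.

This pair: a change of 3.7 kcal/mol in the difference, outside the 1.3 kcal/mol that covers eight pairs in ten; the bromo member stays the lower member, in electronic energy and in free energy.

How often such an estimate holds was counted on some computed cases of the class; for further cases it may hold less often.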